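`C[C:8](=[CH2:5])/[CH:2]=[C:3](/F)[CH3:4]`

The bonds at issue are H4-C5, to be made, and H4-C4, to be broken, in `C[C:8](=[CH2:5])/[CH:2]=[C:3](/F)[CH3:4]>>C/[C:8]([CH3:5])=[CH:2]/[C:3](F)=[CH2:4]`. H4 starts on C4, a methyl carbon attached to C3, and C3 also carries the fluorine. C3 is double-bonded to C2, C2 is singly bonded to C8, and C8 carries a methyl group and is double-bonded to the methylene carbon C5. H4 therefore has to pass from one end of a chain of five carbons to the other. In the product, C5 is a methyl carbon and C4 a methylene end. C4-C3 rises to a double bond and C3-C2 drops to a single bond. C2-C8 rises to a double bond and C8-C5 drops to a single bond. The step drawn here, read from left to right, is a [1,5]-sigmatropic hydrogen shift.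

The saddle point and the minima on both sides were optimised at B3LYP-D3(BJ)/def2-SVP, and every other level discussed is a single point on those geometries. This discussion therefore concerns one saddle point and its two neighbouring minima. How high is the barrier at the geometry's own level, and what does each other level do to it? What reaction energy does each level assign to the step?

What follows is electronic energy at B3LYP-D3(BJ)/def2-SVP in the gas phase, with each barrier counted from the reactant at its lowest located minimum, wherever nothing else is named. The levels are taken one functional after another, and the shifts come ahead of the barriers themselves. The series opens with the first of two single points on a shared basis set: from B3LYP-D3(BJ)/def2-SVP to B3LYP/6-31G(d)//B3LYP-D3(BJ)/def2-SVP the barrier, counted from the reactant at its lowest located minimum, rises by 2.0 kcal/mol; both barriers are in electronic energy in the gas phase. Its companion comes next: from B3LYP-D3(BJ)/def2-SVP to B3LYP-D3(BJ)/6-31G(d)//B3LYP-D3(BJ)/def2-SVP the barrier, counted from the reactant at its lowest located minimum, rises by 1.4 kcal/mol; both barriers are in electronic energy in the gas phase. A second functional then enters with two basis sets. For the first of these, from B3LYP-D3(BJ)/def2-SVP to M06-2X/6-311+G(d,p)//B3LYP-D3(BJ)/def2-SVP the barrier, counted from the reactant at its lowest located minimum, rises by 3.4 kcal/mol; both barriers are in electronic energy in the gas phase. For the second, from B3LYP-D3(BJ)/def2-SVP to M06-2X/def2-TZVP//B3LYP-D3(BJ)/def2-SVP the barrier, counted from the reactant at its lowest located minimum, rises by 3.9 kcal/mol; both barriers are in electronic energy in the gas phase. A third functional closes the series: from B3LYP-D3(BJ)/def2-SVP to PBE0-D3(BJ)/def2-TZVP//B3LYP-D3(BJ)/def2-SVP the barrier, counted from the reactant at its lowest located minimum, moves by 0.7 kcal/mol: the two values count as about the same; both barriers are in electronic energy in the gas phase.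

Now the height of the barrier itself, for the passage of H4 from C4 to C5: level after level on the same structures (the saddle point and the minima on both sides, from B3LYP-D3(BJ)/def2-SVP), the barrier in electronic energy above the reactant at its lowest located minimum in the gas phase reads 34.5 kcal/mol at B3LYP-D3(BJ)/def2-SVP, 36.5 kcal/mol at B3LYP/6-31G(d), 35.9 kcal/mol at B3LYP-D3(BJ)/6-31G(d), 37.9 kcal/mol at M06-2X/6-311+G(d,p), 38.4 kcal/mol at M06-2X/def2-TZVP and 33.8 kcal/mol at PBE0-D3(BJ)/def2-TZVP.

The remaining question concerns the two ends of the step, `C=C(C)/C=C(\C)F` and `C=C(F)C=C(C)C`. The geometry's own level comes first, with a reaction energy that comes to -1.5 kcal/mol between the reactant and the product, each at its lowest located minimum, in electronic energy at B3LYP-D3(BJ)/def2-SVP in the gas phase. The two single points that opened the series carry a reaction energy that comes to -2.0 kcal/mol between the reactant and the product, each at its lowest located minimum, in electronic energy at B3LYP/6-31G(d)//B3LYP-D3(BJ)/def2-SVP in the gas phase and a reaction energy that comes to -1.5 kcal/mol between the reactant and the product, each at its lowest located minimum, in electronic energy at B3LYP-D3(BJ)/6-31G(d)//B3LYP-D3(BJ)/def2-SVP in the gas phase. The second functional, with its two basis sets, brings a reaction energy that comes to -0.6 kcal/mol between the reactant and the product, each at its lowest located minimum, in electronic energy at M06-2X/6-311+G(d,p)//B3LYP-D3(BJ)/def2-SVP in the gas phase and a reaction energy that comes to -0.4 kcal/mol between the reactant and the product, each at its lowest located minimum, in electronic energy at M06-2X/def2-TZVP//B3LYP-D3(BJ)/def2-SVP in the gas phase. The third functional gives a reaction energy that comes to -0.5 kcal/mol between the reactant and the product, each at its lowest located minimum, in electronic energy at PBE0-D3(BJ)/def2-TZVP//B3LYP-D3(BJ)/def2-SVP in the gas phase.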